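The forecaster could see the two drawn molecules, the product, the list of bonds that change and the endo, s-cis shape of the transition state, and it could see no energy, no length and no bond order from the calculation. The whole step is `COC(=O)[N-:8][N+:1](C)=[CH2:9].O=C[CH:5]=[CH2:6]>>COC(=O)[N:8]1[N:1](C)[CH2:9][C@@H:5](C=O)[CH2:6]1`. In the naming used from here on, partner A is `[CH2:9]=[N+:1](C)[N-:8]C(=O)OC`, which bears N1, N8 and C9, and partner B is `[CH2:6]=[CH:5]C=O`, which bears C5 and C6. As drawn, partner A carries a formal positive charge on N1 and a formal negative charge on N8, and N8 also bears the carbamate carbonyl group. N1 is joined to a methyl group and, by a double bond, to the methylene carbon C9. Partner B is an alkene with an aldehyde group on C5 and a terminal methylene carbon C6. In the product `COC(=O)[N:8]1[CH2:6][C@H:5](C=O)[CH2:9][N:1]1C` the bonds C9-C5 and N8-C6 are new bonds, and the ring that they close has five members, two of them nitrogen atoms.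

From these structures the forecaster reasoned that the aldehyde group would make C6 the electrophilic end of the alkene. The forecaster thought that N8 would be the nucleophilic end of the three-atom unit of partner A, though the ester group should temper it. It reasoned that the strongest pairing would therefore join N8 to C6. The nitrogen-carbon contact was expected to be the tighter one at the saddle point, and the carbon-carbon contact was expected to remain clearly longer. For the barrier the forecaster argued that partner A should be a stabilised species, so that the climb would be neither vanishing nor prohibitive against an alkene bearing an aldehyde group. The forecaster concluded that both partners would still be largely intact at the saddle point, so that the transition state should lie early on the path.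

The optimised saddle point is a true one, with a single imaginary frequency of 230i cm-1, and the path has a single stage. The geometry question begins with the carbon-carbon contact, for which the optimised structure has a C9-C5 distance of 2.55 Å at the transition state. On this length, the forecast of 2.45 Å for C9-C5 came out 0.10 Å too short, which counts as a hit. The nitrogen-carbon contact comes next, and the calculation finds an N8-C6 distance of 2.05 Å. The forecast of 2.05 Å for N8-C6 came out exactly right, which counts as a hit. For reference, the finished ring has a C9-C5 distance of 1.56 Å at the product end of the path and an N8-C6 distance of 1.47 Å.

How far the electronic reorganisation has gone needs a definition of terms: the charges are IAO charges and the bond orders are of Wiberg's kind, in the IAO basis, at B3LYP-D3(BJ)/def2-SVP. By that measure the bond order of N8-C6 at the transition state, 0.39, is larger than that of C9-C5, 0.19. Expressed as progress, C9-C5 has made 16% of its change in bond order at the transition state, and N8-C6 has made 33% of its change in bond order. The two other bonds that change can be followed in the same way, and the saddle point shows a C9-N1 bond order of 1.51 and a C5-C6 bond order of 1.48. For the pair of new bonds, on average the two forming bonds stand at 25% of their change in bond order. Regarding the place of the saddle point on the path, the blind forecast that the transition state would be early holds: the transition state is early.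

Charge also moves between the fragments: partner A has given up 0.17 e of charge at the transition state, and partner B has taken up 0.17 e of charge at the transition state.

The remaining question is the height of the saddle point, and it needs a convention: energies are given in electronic energy at ωB97M-V/def2-TZVP//B3LYP-D3(BJ)/def2-SVP in the gas phase, unless something else is named, and a barrier is counted from the separated molecules. The product side is settled by a reaction energy of -49.5 kcal/mol in electronic energy between the separate, relaxed molecules of the two sides at ωB97M-V/def2-TZVP//B3LYP-D3(BJ)/def2-SVP in the gas phase. A split of the barrier into the cost of bending each partner and the energy of their contact is available at the level of the geometry: the 4.9 kcal/mol of electronic energy to distort partner A, the 7.2 kcal/mol of electronic energy to distort partner B and the electronic interaction energy of -19.8 kcal/mol between them add up to the barrier of -7.7 kcal/mol in electronic energy above the separated molecules at B3LYP-D3(BJ)/def2-SVP in the gas phase. A continuum medium acts on this quantity as well: going from the gas phase to the SMD (solvation model based on density) continuum model of toluene at B3LYP-D3(BJ)/def2-SVP, in electronic energy, raises the barrier, counted from the separated molecules, by 1.4 kcal/mol, and going from the gas phase to the SMD (solvation model based on density) continuum model of acetonitrile at B3LYP-D3(BJ)/def2-SVP, in electronic energy, raises the barrier, counted from the separated molecules, by 3.5 kcal/mol. At the reference level the calculation arrives at a -1.7 kcal/mol barrier in electronic energy above the separated molecules at ωB97M-V/def2-TZVP//B3LYP-D3(BJ)/def2-SVP in the gas phase. As to the height, the blind forecast of 11.5 kcal/mol for the barrier in electronic energy above the separated molecules at ωB97M-V/def2-TZVP//B3LYP-D3(BJ)/def2-SVP in the gas phase came out 13.2 kcal/mol too high.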